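Methyl groups and amino groups sit at the reacting atoms of `C/[CH:4]=[N:7]/N.C[C:3](N)=[O:8]>>C[C:3]1(N)[O:8][CH:4](C)[N:7]1N`. One molecule, `C/[CH:4]=[N:7]/N`, is the hydrazone of acetaldehyde: its carbon C4 carries a methyl group and one hydrogen, and its nitrogen N7, double-bonded to C4, carries an amino group. The other molecule, `C[C:3](N)=[O:8]`, is acetamide: its carbonyl carbon C3 carries a methyl group and an amino group, and its oxygen O8 is double-bonded to C3. In this step, as in every member of its class, a carbon-nitrogen bond forms, a carbon-oxygen bond forms, a carbon-nitrogen double bond becomes a single bond and a carbon-oxygen double bond becomes a single bond; the members are steps that start from two molecules, all from a public data set and recomputed here. Membership goes by the changing bonds and by which of them share an atom, not by what else the molecules bear; the largest member has 9 non-hydrogen atoms.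

Each molecule brings one double bond to the step, with a carbon at one end and a heteroatom at the other. The new bond C3-N7 forms between the carbonyl carbon and the hydrazone nitrogen. The new bond O8-C4 forms between the carbonyl oxygen and the hydrazone carbon. C3-O8 drops to a single bond, and C4-N7 drops to a single bond. At the saddle point the reacting atoms form a ring of four atoms. The product has a four-membered ring of two carbons, one oxygen and one nitrogen. Within it, C3 now bears a methyl group and an amino group, C4 a methyl group and one hydrogen, and N7 an amino group, while O8 bears nothing beyond its two ring bonds.

The geometries come from B3LYP-D3(BJ)/def2-SVP; the barriers, electronic energies in the gas phase, count from the separated molecules. The barrier of this step: 53.1 kcal/mol at M06-2X/def2-TZVP; 51.7 kcal/mol at ωB97M-V/def2-TZVP; the move, -1.4 kcal/mol. Over 88 steps of the class, computed alike, that change has a median of -1.5 kcal/mol; its middle eight tenths run from -2.3 kcal/mol to -0.9 kcal/mol: this step lies inside that span. The barrier at ωB97M-V/def2-TZVP of a next step computed alike is estimated by its barrier at M06-2X/def2-TZVP with the class's median added, give or take 0.8 kcal/mol: the sum lay that near in eight of ten or more of the steps counted. This step itself: 53.1 kcal/mol at M06-2X/def2-TZVP against 51.7 kcal/mol at ωB97M-V/def2-TZVP, 1.4 kcal/mol apart; with the median added 51.6 kcal/mol, 0.1 kcal/mol apart: within the allowance. This step belongs to the 88 steps counted.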